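The forecaster saw the drawn structures, the list of bonds that change, and the level and medium of the calculation; it saw no geometry of the saddle point and no energy. The reactant is `N[C:9]([O:8][C:4](N)=O)=[CH2:2]` and the product is `N[C:9](=[O:8])[CH2:2][C:4](N)=O`. In the reactant the carbamoyl carbon C4 is bonded to the oxygen O8, O8 is bonded to C9, and C9 carries an amino group and a double bond to the methylene carbon C2. In the product C4 is bonded to C2, and C9 and O8 make up an amide carbonyl group. Between the two drawings C4-O8 breaks and C2-C4 forms, while C2-C9 drops to a single bond and C9-O8 rises to a double bond. The four reacting atoms C2, C9, O8 and C4 form a ring of four atoms at the transition state.

From these drawings the forecaster reasoned toward a barrier. It reasoned that a ring of four atoms would give poor orbital overlap at the migrating carbon, and that the barrier should therefore stand above that of a rearrangement through a ring of six. The forecaster thought that the amino group on C9 would push electron density toward C2 and that this should bring the barrier down. The forecaster argued that the amino group on C4 would work the other way, that it would make C4 a weaker electrophile and the bond to O8 stronger. The barrier it named was expected to be the balance of these two influences.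

On geometry the forecaster pictured both changing bonds as partly made and partly broken in the ring. It expected a fairly symmetric arrangement, with the new carbon-carbon contact the more distant of the two and the carbon-oxygen bond stretched from its reactant value. The forecaster reasoned that the energy released by the step would argue for an early saddle point, but that the tight ring would force bond reorganisation before it, so that the position should be central.

Now the calculation, geometry first. The saddle point shows 1.74 Å for C4-O8 and 2.14 Å for C2-C4 at the transition state. For what follows, bond orders are Wiberg bond orders in the IAO basis and charges are IAO charges, at B3LYP-D3(BJ)/def2-SVP on the data set's geometries. The two bonds drawn as breaking and forming show a bond order of 0.48 for C4-O8 at the transition state and a bond order of 0.35 for C2-C4. The other two bonds of the ring show a bond order of 1.27 for C2-C9 and a bond order of 1.25 for C9-O8. On how far each has changed: C4-O8 has made 51% of its change in bond order, and C2-C4 has made 37% of its change in bond order. As an average, the two forming and breaking bonds have made 44% of their change in bond order on average. The charges found there are 0.54 e on C4, -0.52 e on C2 and -0.46 e on O8.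

For the energies a convention is needed: the level is B3LYP-D3/TZVP in the gas phase and the energies are given in electronic energy, unless something else is named; a barrier is counted from the reactant as the data set optimised it on its own. The RGD1 data set gives the energies, at B3LYP-D3/TZVP; ours, on the set's geometries, are the bond orders and charges, at B3LYP-D3(BJ)/def2-SVP; the set assigned the saddle point to this reaction with a trained classifier, and it reports no path followed from it at a DFT level. The data set lists this step in the opposite direction: the side told here as the reactant is the one that it lists as the product, and the barrier told here is counted from the data set's own energies of the saddle point and of that side. The calculation gives a barrier in electronic energy at B3LYP-D3/TZVP in the gas phase (above the reactant as the data set optimised it on its own) that comes to 42.0 kcal/mol. For the step as a whole it gives a reaction energy in electronic energy at B3LYP-D3/TZVP in the gas phase (between the molecules of the two sides, each as the data set optimised it on its own) that comes to -25.2 kcal/mol. For the back reaction the calculation gives a 67.2 kcal/mol reverse barrier in electronic energy at B3LYP-D3/TZVP in the gas phase (above the product as the data set optimised it on its own).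

The verdicts can be taken item by item. On the barrier: the blind forecast of 37.0 kcal/mol for the barrier in electronic energy at B3LYP-D3/TZVP in the gas phase (above the reactant as the data set optimised it on its own) lies 5.0 kcal/mol under the calculated value. On the breaking bond: the blind forecast of 1.92 Å for C4-O8 at the transition state is 0.18 Å longer than the calculated value. On the forming bond: the forecast of 2.05 Å for C2-C4 is 0.09 Å shorter than the calculated value and counts as a hit. On the position of the saddle point: the blind forecast that the transition state would be central holds: the transition state is central.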